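What happens to this cycloaddition when the methoxy group on the alkyne is replaced by a bromine atom?

Let us take it slowly and begin with the drawing: `CO[c:4]1[cH:1][cH:3]oc(=O)[cH:6]1.CO[C:8]#[C:2]C>>CO[C:4]1=[CH:1][C@H:3]2OC(=O)[C@@H:6]1[C:8](OC)=[C:2]2C`. The ring partner `CO[c:4]1[cH:1][cH:3]oc(=O)[cH:6]1` carries a methoxy group on C4, next to C6, and C6 stands beside the ring carbonyl. C3 is bound to the ring oxygen. The alkyne `C[C:2]#[C:8]OC` has a methoxy group on C8 and a methyl group on C2. In the second member, `C[C:2]#[C:8]Br`, a bromine atom stands on C8 in place of the methoxy group. Two bonds form, C6-C8 and C3-C2, and in the product C4-C1 rises to a double bond, C2-C8 drops from a triple to a double bond, and C4-C6 and C1-C3 drop to single bonds. So the group that varies stands directly on an atom that gains a bond.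

Before any number comes in, ask what the structures alone suggest. The forecaster reasoned that the ring carbonyl would make the ring a competent acceptor. The forecaster argued that the methoxy alkyne would be a strongly polarized donor, and that this donor and the ring would be complementary partners. It judged that the bromo alkyne would be neither a good donor nor a strong acceptor. It expected the methoxy member to have the lower barrier, and it guessed a size for the gap.

For the energies, the level is ωB97M-V/def2-TZVP//B3LYP-D3(BJ)/def2-SVP in the gas phase and the energies are given in electronic energy, unless something else is named; a barrier is counted from the separated molecules. Taking the two barriers, the blind forecast that the methoxy member would have the lower barrier holds: the barrier in electronic energy above the separated molecules at ωB97M-V/def2-TZVP//B3LYP-D3(BJ)/def2-SVP in the gas phase for the methoxy member, 27.0 kcal/mol, is lower than that for the bromo member, 28.7 kcal/mol. Set side by side, the barrier in electronic energy above the separated molecules at ωB97M-V/def2-TZVP//B3LYP-D3(BJ)/def2-SVP in the gas phase of the bromo member lies 1.7 kcal/mol above that of the methoxy member. The blind forecast of 3.0 kcal/mol for the gap by which the methoxy member would lie below the other, both barriers taken in electronic energy above the separated molecules at ωB97M-V/def2-TZVP//B3LYP-D3(BJ)/def2-SVP in the gas phase, came out 1.3 kcal/mol too large, which counts as a hit.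

Now look at the transition states, one bond at a time. Bond orders are Wiberg bond orders in the IAO basis, at B3LYP-D3(BJ)/def2-SVP. Start with C6-C8, the bond that ends on the carbon carrying the changed group. C6-C8 at the transition state of the methoxy member, 2.41 Å, is longer than that bond at the transition state of the bromo member, 2.22 Å. At the other end of the alkyne, C3-C2 at the transition state of the bromo member, 2.26 Å, is longer than that bond at the transition state of the methoxy member, 2.07 Å. How does each member share the work between its two bonds? At the transition state of the methoxy member, C6-C8 is less advanced than C3-C2, and at the transition state of the bromo member, C6-C8 and C3-C2 are about equally far along. How far have the two bonds come overall? The mean share of their change in bond order that the two forming bonds have made at the transition state of the methoxy member, 34%, and that at the transition state of the bromo member, 32%, are about the same. How evenly do they change? The synchronicity at the transition state of the methoxy member, 0.74, is smaller than that at the transition state of the bromo member, 0.97. And where on the path does the saddle point stand? The transition state is early in both members.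

The step ends in `COC1=C[C@H]2OC(=O)[C@@H]1C(OC)=C2C` for the methoxy member and `COC1=C[C@@H]2OC(=O)[C@H]1C(Br)=C2C` for the bromo member. Between the two ends of the step, the reaction energy in electronic energy between the separate, relaxed molecules of the two sides at ωB97M-V/def2-TZVP//B3LYP-D3(BJ)/def2-SVP in the gas phase for the bromo member, -41.2 kcal/mol, is higher than that for the methoxy member, -42.5 kcal/mol.

Does the barrier go along with the C6-C8 distance at the transition state?

In this pair the lower barrier in electronic energy above the separated molecules at ωB97M-V/def2-TZVP//B3LYP-D3(BJ)/def2-SVP in the gas phase goes with the longer C6-C8 distance at the transition state.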